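`[H]/[N:9]=[C:6](\N(C)N)[CH:8](O)[C:3]#N`

N9-C3 must form and C8-C3 must break in the step `[H]/[N:9]=[C:6](\N(C)N)[CH:8](O)[C:3]#N>>CN(N)/[C:6]([NH:9][C:3]#N)=[CH:8]\O`: what happens at these atoms, and how high is the barrier of the step? The class of this step gathers steps that start from one molecule, drawn from a public data set and recomputed at one level, in each of which, as here, a carbon-nitrogen bond forms, a carbon-carbon bond breaks, a carbon-carbon single bond becomes a double bond and a carbon-nitrogen double bond becomes a single bond. Of a structure only the changing bonds, and which of them have an atom in common, decide on membership; 10 non-hydrogen atoms is the largest member's size. Both bonds end at C3, the carbon of the cyano group, which in the reactant is attached to C8. The reactant is a single open-chain molecule built on the three-atom chain N9, C6, C8. N9 carries one hydrogen and is joined to C6 by a double bond. C6 carries a third substituent, a nitrogen that bears a methyl group and an amino group. C8 is a saturated carbon with one hydrogen, a hydroxyl group and the cyano group. At the saddle point N9, C6, C8 and C3 make up a ring of four atoms. The two remaining changes lie inside the chain: C8-C6 rises to a double bond and C6-N9 drops to a single bond. The product is an enol whose C8 bears one hydrogen and the hydroxyl group, and its N9 now bears the cyano group beside its hydrogen. In this class one molecule passes through the saddle point; level, geometries and harmonic frequencies: B3LYP-D3(BJ)/def2-SVP, gas phase; both barriers count from the minimum at the reactant end of the path. At absolute zero the vibrations still hold energy, the zero-point energy; its change up to the saddle point corrects the electronic barrier. With zero-point energy the barrier of this step reads 52.7 kcal/mol, in electronic energy 54.4 kcal/mol: they differ by the correction, -1.7 kcal/mol. 281 of this class's steps give a median correction of -2.1 kcal/mol; their middle four fifths span -3.2 kcal/mol to -1.4 kcal/mol; the step told here lies inside that range. With 2.1 kcal/mol taken off, the electronic barrier met the barrier with zero-point energy within 1.1 kcal/mol in at least four of five counted steps; the same serves for a further step of the class. Here: 54.4 kcal/mol less 2.1 kcal/mol leaves 52.3 kcal/mol, against 52.7 kcal/mol computed: 0.4 kcal/mol apart, inside the margin.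

How often such an estimate holds was counted on some computed cases of the class; for further cases it may hold less often.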